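`N/[C:8](=N\O)[CH2:6][C-:7]=[NH2+:9]`

C8-C7 has to be made and C8-C6 broken in `N/[C:8](=N\O)[CH2:6][C-:7]=[NH2+:9]>>N/[C:8](=N\O)[C:7]([NH2:9])=[CH2:6]`. A carbon-carbon bond forms, a carbon-carbon bond breaks, a carbon-carbon single bond becomes a double bond and a carbon-nitrogen double bond becomes a single bond: this pattern the step shares with the other members of its class, steps that start from one molecule, all from a public data set, all recomputed alike. For the class it counts which bonds change and which of them share an atom, nothing else in the molecule; no member has more than 10 non-hydrogen atoms.

The reactant is one neutral molecule built on a chain of three carbons, running C8, C6, C7, with N9 bonded to C7. C8 carries an amino group and a double bond to a second nitrogen, and that nitrogen bears a hydroxyl group. C6 is a methylene group between C8 and C7. C7 has no hydrogen on it and carries a formal negative charge; it is double-bonded to N9, which holds two hydrogens and a formal positive charge. The two opposite charges sit on neighbouring atoms. C8 shifts from C6 to C7, and it takes its amino group and its hydroxyl-bearing nitrogen with it. C7-N9 drops to a single bond and C7-C6 rises to a double bond. At the saddle point C8, C6 and C7 are the three atoms of a ring, and N9 stands outside it. The product carries no formal charges: C7 bears N9 as an amino group, and its new double bond runs to C6, now a terminal methylene group.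

Gas phase, electronic energies, barriers from the minimum at the reactant end of the path; the geometries come from B3LYP-D3(BJ)/def2-SVP. 35.6 kcal/mol at M06-2X/def2-TZVP, 37.8 kcal/mol at ωB97M-V/def2-TZVP: this step's barrier moves by +2.2 kcal/mol between the two. The class's own record, 137 steps computed alike: a median move of +2.1 kcal/mol, eight of ten from +1.2 kcal/mol to +2.8 kcal/mol: this step lies inside that span. The barrier at ωB97M-V/def2-TZVP of a next step computed alike is estimated by its barrier at M06-2X/def2-TZVP with the class's median added, give or take 0.9 kcal/mol: of the steps counted, eight of ten or more bear that out. This step's own two misses: 2.2 kcal/mol with nothing added, 0.1 kcal/mol with the median added (37.7 kcal/mol against 37.8 kcal/mol); the second is within the allowance. This step is itself among the 137 steps counted.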